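`CCC(C)(C)[C:3]#[CH:2].C[S:7][OH:5]>>CCC(C)(C)[C:3](=[CH2:2])[S@:7](C)=[O:5]`

`CC(C)(c1cccc(Cl)c1)[C:3]#[CH:2].C[S:7][OH:5]>>CC(C)(c1cccc(Cl)c1)[C:3](=[CH2:2])[S@@:7](C)=[O:5]`

Each of the two reactions drawn here, read from left to right, is a syn addition of a sulfenic acid to an alkyne over five centres, giving the vinyl sulfoxide.

Same in both: the partner is a sulfenic acid, with a methyl group and O5 on S7 and H5 on O5, and the alkyne is terminal, with C2 carrying its hydrogen and C3 carrying a quaternary carbon. The bond changes are shared as well. In the ethyl member and the 3-chlorophenyl member alike, C2-H5 forms, C3-S7 forms and O5-H5 breaks. C2-C3 is drawn triple on the left and double on the right.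

Now the one change. The quaternary carbon bonded to C3 carries two methyl groups in each member, and its third substituent is what differs: an ethyl group in the ethyl member, a benzene ring with chlorine meta to the point of attachment in the 3-chlorophenyl member. Note for later: that group sits on the carbon next to C3, so it is on no atom that gains or loses a bond, and nothing inside it is drawn differently on the two sides.

Each product is a vinyl sulfoxide. C2 ends as a terminal methylene, holding its original hydrogen and the former H5. C3 holds S7 and the quaternary carbon. Sulfur is drawn as a stereocentre, with its methyl group, C3 and a double bond to oxygen.

The zero of both barriers is the separated molecules; all barriers here are electronic energies from one level, B3LYP-D3(BJ)/def2-SVP; the geometries come from the gas phase for both media; no lower barrier is named where the two lie within 1.0 kcal/mol.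

In the gas phase the barrier is 6.5 kcal/mol for the ethyl member and 3.2 kcal/mol for the 3-chlorophenyl member; the 3-chlorophenyl member's is the lower by 3.3 kcal/mol.

In a conductor-like polarizable continuum model of toluene one finds a barrier of 8.1 kcal/mol for the ethyl member and of 5.1 kcal/mol for the 3-chlorophenyl member; between the two lies a gap of 3.0 kcal/mol, the 3-chlorophenyl member being the lower.

Going from the gas phase to the conductor-like model of toluene, the barrier of the ethyl member moves by +1.6 kcal/mol, that of the 3-chlorophenyl member by +1.9 kcal/mol; with its sign, as the 3-chlorophenyl member's barrier less the ethyl member's, the gap reads -3.3 kcal/mol and then -3.0 kcal/mol: a move of 0.3 kcal/mol.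

Among 212 counted pairs that 169 reactions of the class form, a barrier's move has a median size of 1.7 kcal/mol, a gap's move one of 0.2 kcal/mol, and eight of ten gaps move by no more than 0.4 kcal/mol; counted over the 99 pairs whose gap is called in the gas phase: the same order in the conductor-like model of toluene in 94, the other order in none, too close to call in 5; the count holds this pair too.

Where a further pair of the class comes in, the gap in the conductor-like model of toluene is usually found within 0.4 kcal/mol of the gap in the gas phase; a single barrier is another matter: its median move, 1.7 kcal/mol, is at least twice the gap's, 0.2 kcal/mol; the 0.4 kcal/mol comes from the spread of the gaps' moves and holds nothing of the error of the continuum model.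

This pair's own move of the gap, 0.3 kcal/mol, lies within the 0.4 kcal/mol of eight in ten; the pair's order holds: the 3-chlorophenyl member has the lower barrier in the gas phase and in the conductor-like model of toluene.

How often such an estimate holds was counted on some computed cases of the class; for further cases it may hold less often.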